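Student: How close can somebody come to the barrier and the transition-state geometry of this step from the drawn structures alone?

Let us begin with what the forecaster could see. It had the two reactants, the product, the list of bonds that change, and the level and medium at which the answer was wanted. It had no energy, no length and no bond order from the calculation. The whole reaction is `N/[CH:6]=[O+:4]/[O-:3].N[CH:8]=O>>N[C:8](=O)[CH:6](N)[O:4][OH:3]`. To fix the names, partner A is `N/[CH:6]=[O+:4]/[O-:3]`, which bears O3, O4 and C6, and partner B is `N[CH:8]=O`, which bears H8 and C8. Reading the drawing, the formyl hydrogen H8 leaves C8 and ends on the terminal oxygen O3, which carries the formal negative charge. C8-H8 breaks, O3-H8 forms, and C6-C8 forms as the new carbon-carbon bond. The atoms H8, O3, O4, C6 and C8 make up a ring of five at the transition state.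

Now the reasoning of the forecaster. The forecaster reasoned that the amino group on C6 would feed its lone pair into the neighbouring carbon-oxygen unit. It expected this to steady the reactant and to push the barrier up against that of an unsubstituted analogue. On the other side, the forecaster thought that H8 should be comparatively easy to hand over, since the carbon left behind would be supported by the adjacent nitrogen and oxygen. Weighing the one against the other, it guessed a barrier of middling height. For the geometry, the forecaster pictured C8-H8 as noticeably stretched but not broken. It expected C6-C8 to be still long at that point, since the carbon-carbon bond should close as the hydrogen transfer proceeds. The forecaster argued that a strong release of energy would speak for a saddle point before the midpoint, yet with the hydrogen partly moved it judged that the geometry should be called central.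

Then the calculation. At the saddle point it gives O3-H8 at 1.22 Å and C6-C8 at 2.30 Å and C8-H8 at 1.40 Å at the transition state. For reference, the path starts with C8-H8 at 1.12 Å at the reactant end of the path and closes with C6-C8 at 1.55 Å at the product end of the path. The motion across the saddle point has a single imaginary frequency of 1327i cm-1. Within that mode, C8-H8 makes up 51% of the stretching of the three forming and breaking bonds in the imaginary mode, and O3-H8 makes up 48% of the stretching of the three forming and breaking bonds in the imaginary mode.

Lengths are one way of looking at the bonds, and bond orders are another. A word on definitions: bond orders are Wiberg bond orders in the IAO basis and charges are IAO charges, at B3LYP-D3(BJ)/def2-SVP. For the hydrogen, the calculation finds that C8-H8 has covered 49% of the way to its product bond order at the transition state and that O3-H8 has covered 48% of the way to its product bond order. For the carbon-carbon contact, C6-C8 has covered 26% of the way to its product bond order. Over the whole set, on average the three forming and breaking bonds stand at 41% of their change in bond order.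

The energy comes next, and it needs its convention: what follows is electronic energy at ωB97M-V/def2-TZVP on geometries from B3LYP-D3(BJ)/def2-SVP in the gas phase wherever nothing else is named, with each barrier counted from the separated molecules. The calculation gives a barrier of 13.3 kcal/mol in electronic energy above the separated molecules at ωB97M-V/def2-TZVP//B3LYP-D3(BJ)/def2-SVP in the gas phase.

That leaves the guesses, item by item. On the height of the climb, the blind forecast of 15.0 kcal/mol for the barrier in electronic energy above the separated molecules at ωB97M-V/def2-TZVP//B3LYP-D3(BJ)/def2-SVP in the gas phase came out 1.7 kcal/mol too high, which counts as a hit. On the carbon-carbon distance, the blind forecast of 2.20 Å for C6-C8 at the transition state came out 0.10 Å too short, which counts as a hit. On the bond to hydrogen that is being given up, the forecast of 1.30 Å for C8-H8 came out 0.10 Å too short, which counts as a hit. On where the saddle point lies along the path, the blind forecast that the transition state would be central holds: the saddle point is central.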